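`C[C:2]1=[C:6](c2ccncc2)[CH2:3][O:8][S@:9](=O)[CH2:7]1>>C[C:2]([C:6](c1ccncc1)=[CH2:3])=[CH2:7].O=[S:9]=[O:8]`

`COC(=O)[C:6]1=[C:2](C)[CH2:7][S@:9](=O)[O:8][CH2:3]1>>COC(=O)[C:6]([C:2](C)=[CH2:7])=[CH2:3].O=[S:9]=[O:8]`

Taken from left to right as drawn, each of the two reactions is a retro-hetero-Diels-Alder loss of sulfur dioxide from a sultine to a diene.

Same in both: the left-hand side is a six-membered ring running C2, C6, C3, O8, S9, C7, with the C2-C6 double bond, a methyl group on C2 and an oxygen on S9 outside the ring. The right-hand side of each reaction holds two molecules: an open-chain diene with the chain C7, C2, C6, C3, and sulfur dioxide, made up of S9, O8 and that outer oxygen. Two bonds are gone: C7-S9 and C3-O8. The ring is open at those two places, and C7 and C3 are the methylene ends of the diene. C7-C2 rises to a double bond, and so does C6-C3. C2-C6 drops to a single bond. O8-S9 rises to a double bond. The changed group is the one on C6: the pyridyl group in the 4-pyridyl member, the ester group in the methoxycarbonyl member. On each side it sits directly on C6, an atom whose bonds change, a ring atom on the left-hand side and an inner diene carbon on the right-hand side. C3 and C2 are its neighbours once removed; C7, O8 and S9 are further off.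

Gas phase and electronic energy are common to the four reaction energies; which member has the lower, that is the more negative, reaction energy is said only for differences above 1.0 kcal/mol; reactants and products keep the structures optimised at B3LYP-D3(BJ)/def2-SVP, at whichever level their energy is computed; a reaction energy is, for both members, the difference between the separate, relaxed molecules of the two sides, left-hand side subtracted from right-hand side.

At B3LYP-D3(BJ)/def2-SVP, 16.5 kcal/mol is computed as the reaction energy of the 4-pyridyl member, 16.9 kcal/mol as that of the methoxycarbonyl member, 0.4 kcal/mol from each other: no lower member is named.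

At B3LYP-D3(BJ)/def2-TZVP the 4-pyridyl member shows a reaction energy of 5.9 kcal/mol, the methoxycarbonyl member one of 7.4 kcal/mol: a difference of 1.5 kcal/mol, and the 4-pyridyl member lies lower.

Subtracting the 4-pyridyl member's reaction energy from the methoxycarbonyl member's gives the energy of a formal exchange: the methoxycarbonyl member's reaction forwards, the 4-pyridyl member's backwards.

The step from B3LYP-D3(BJ)/def2-SVP to B3LYP-D3(BJ)/def2-TZVP changes the reaction energy of the 4-pyridyl member by -10.6 kcal/mol and that of the methoxycarbonyl member by -9.5 kcal/mol; that takes the difference from +0.4 kcal/mol to +1.5 kcal/mol: a change of 1.1 kcal/mol.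

Within the class (306 counted pairs from 266 reactions), this change of level shifts a reaction energy by 10.7 kcal/mol and the difference within a pair by 0.3 kcal/mol, median sizes; in eight pairs out of ten the difference changes by at most 0.9 kcal/mol; 159 pairs can be ranked at B3LYP-D3(BJ)/def2-SVP, and at B3LYP-D3(BJ)/def2-TZVP the ranking is unchanged in 130, reversed in none and lost, as too close, in 29; this pair was itself counted for the class.

Looking ahead to the next pair of this class, take the difference as it stands at B3LYP-D3(BJ)/def2-SVP and use that value at B3LYP-D3(BJ)/def2-TZVP: eight pairs out of ten stay within 0.9 kcal/mol; of the 159 ranked pairs the ranking survives in 130; one reaction energy alone shifts by 10.7 kcal/mol in the median, at least double the 0.3 kcal/mol of a difference; whether either level is right in itself, these counts do not say.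

Held against that rule, this pair's difference changes by 1.1 kcal/mol, outside the rule's 0.9 kcal/mol; and a ranking is possible at B3LYP-D3(BJ)/def2-TZVP (the 4-pyridyl member lower) but not at B3LYP-D3(BJ)/def2-SVP.

How often such an estimate holds was counted on some computed cases of the class; for further cases it may hold less often.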